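In `COc1cc[c:6]([O:4]/[C:1](C(F)(F)F)=[N:7]/C)cc1>>COc1cc[c:6]([N:7](C)[C:1](C(F)(F)F)=[O:4])cc1`, C1 bears a trifluoromethyl group and N7 bears a methyl group, while O4 links C1 to the ring carbon C6. A methoxy group stands para to C6 on the ring. On the way to the product, C6-N7 forms and C6-O4 breaks, O4-C1 rises to a double bond and C1-N7 drops to a single bond. The step drawn here, read from left to right, is a Chapman rearrangement.

The forecaster pictured the nitrogen lone pair attacking C6 as the C6-O4 bond breaks. It reasoned that the trifluoromethyl group would make O4 a better leaving group. The forecaster argued that the para methoxy group would resist the negative charge that the ring must accept. It expected poor overlap between the nitrogen lone pair and the ring to add to the cost. The forecaster expected the step to release energy since a tertiary amide with a strong carbonyl should replace an imidate with a weaker carbon-nitrogen double bond.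

How high is the saddle point? Barriers are counted from the reactant at its lowest located minimum; unless something else is named they are given in electronic energy, in the gas phase, at ωB97M-V/def2-TZVP//B3LYP-D3(BJ)/def2-SVP. The calculation gives a barrier of 46.0 kcal/mol in electronic energy above the reactant at its lowest located minimum at ωB97M-V/def2-TZVP//B3LYP-D3(BJ)/def2-SVP in the gas phase. The blind forecast of 44.0 kcal/mol for the barrier in electronic energy above the reactant at its lowest located minimum at ωB97M-V/def2-TZVP//B3LYP-D3(BJ)/def2-SVP in the gas phase was 2.0 kcal/mol too low, which counts as a hit.

Zero-point energy is the vibrational energy that a molecule retains even in its lowest state. Including this term leaves the step with a barrier of 44.2 kcal/mol in electronic energy with zero-point energy above the reactant at its lowest located minimum at ωB97M-V/def2-TZVP//B3LYP-D3(BJ)/def2-SVP in the gas phase. Next comes a barrier of 44.1 kcal/mol in enthalpy above the reactant at its lowest located minimum at ωB97M-V/def2-TZVP//B3LYP-D3(BJ)/def2-SVP in the gas phase. The step then shows a barrier of 44.9 kcal/mol in free energy (harmonic, 1 atm) above the reactant at its lowest located minimum at ωB97M-V/def2-TZVP//B3LYP-D3(BJ)/def2-SVP in the gas phase. The treatment of the low modes yields a barrier of 44.5 kcal/mol in free energy (low modes after Grimme, 1 atm) above the reactant at its lowest located minimum at ωB97M-V/def2-TZVP//B3LYP-D3(BJ)/def2-SVP in the gas phase. Moving the standard state yields a barrier of 44.9 kcal/mol in free energy (harmonic, 1 M) above the reactant at its lowest located minimum at ωB97M-V/def2-TZVP//B3LYP-D3(BJ)/def2-SVP in the gas phase and a barrier of 44.5 kcal/mol in free energy (low modes after Grimme, 1 M) above the reactant at its lowest located minimum at ωB97M-V/def2-TZVP//B3LYP-D3(BJ)/def2-SVP in the gas phase.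

The geometries can stay as they are while the method behind the energy varies. Keeping the structures of the saddle point and of the minima on both sides as B3LYP-D3(BJ)/def2-SVP gave them, the barrier in electronic energy above the reactant at its lowest located minimum in the gas phase is 45.8 kcal/mol at B3LYP-D3(BJ)/def2-SVP, 44.9 kcal/mol at B3LYP-D3(BJ)/6-31G(d), 51.3 kcal/mol at M06-2X/6-31G(d), 50.1 kcal/mol at M06-2X/def2-TZVP and 46.0 kcal/mol at ωB97M-V/def2-TZVP. Each shift is now counted against the level that supplied the geometries. In electronic energy in the gas phase, the change from B3LYP-D3(BJ)/def2-SVP to B3LYP-D3(BJ)/6-31G(d)//B3LYP-D3(BJ)/def2-SVP moves the barrier, counted from the reactant at its lowest located minimum, by 0.8 kcal/mol, which counts as about the same. In electronic energy in the gas phase, the change from B3LYP-D3(BJ)/def2-SVP to M06-2X/6-31G(d)//B3LYP-D3(BJ)/def2-SVP raises the barrier, counted from the reactant at its lowest located minimum, by 5.5 kcal/mol. In electronic energy in the gas phase, the change from B3LYP-D3(BJ)/def2-SVP to M06-2X/def2-TZVP//B3LYP-D3(BJ)/def2-SVP raises the barrier, counted from the reactant at its lowest located minimum, by 4.3 kcal/mol.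

The step ends with a -18.6 kcal/mol reaction energy in electronic energy between the minima at the two ends of the path at ωB97M-V/def2-TZVP//B3LYP-D3(BJ)/def2-SVP in the gas phase. The path also shows a -19.9 kcal/mol reaction energy in electronic energy between the minima at the two ends of the path at B3LYP-D3(BJ)/def2-SVP in the gas phase. The step further carries a -22.6 kcal/mol reaction energy in electronic energy between the separate, relaxed molecules of the two sides at ωB97M-V/def2-TZVP//B3LYP-D3(BJ)/def2-SVP in the gas phase. The blind forecast of -17.0 kcal/mol for the reaction energy in electronic energy between the separate, relaxed molecules of the two sides at ωB97M-V/def2-TZVP//B3LYP-D3(BJ)/def2-SVP in the gas phase was 5.6 kcal/mol too high.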